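Which bonds change in the step `COC(=O)[N-:4]/[N+:1](C)=[N:9]/C.C[C:2]#[C:5]Br>>COC(=O)[N:4]1[N:1](C)[N:9](C)[C:5](Br)=[C:2]1C`, and how high is its barrier?

The ring in which the bonds change has five atoms at the saddle point: N1, N4 and N9 from `COC(=O)[N-:4]/[N+:1](C)=[N:9]/C`, and C2 and C5 from `C[C:2]#[C:5]Br`. The nitrogen part is an open chain of three atoms. N4 stands at one end, bears the methoxycarbonyl group and carries a formal negative charge. N1 stands in the middle, bears a methyl group and carries a formal positive charge. N9 stands at the other end, bears the second methyl group and is joined to N1 by a double bond. In the alkyne, a triple bond joins C2 and C5; C2 bears a methyl group and C5 bears the bromine.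

The two chain ends and the two alkyne ends admit two pairings, and this step joins N9 to C5 and N4 to C2. N9-C5 forms, N4-C2 forms, and these two new bonds close the ring. Within the ring, N9-N1 drops to a single bond, and C5-C2 drops from a triple to a double bond. No bond breaks: every atom of both reactants stands in the product `COC(=O)[N:4]1[N:1](C)[N:9](C)[C:5](Br)=[C:2]1C`. As drawn, that product is a ring of five atoms with no formal charge on any of them. Each of its three nitrogens has three single bonds: N4 to the ester carbon, N1 and C2; N1 to N4, N9 and a methyl group; N9 to N1, C5 and a methyl group. C2 keeps its methyl group, C5 keeps its bromine, and the bond between them is the one double bond in the ring.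

Energies are electronic, at B3LYP-D3(BJ)/def2-SVP; the barrier is counted from the complex of the two partners; each number in a solvent rests on single points at the gas-phase geometries and is set against the gas phase; 0.5 kcal/mol or less counts as about the same. The calculation gives this step a barrier of 16.9 kcal/mol in the gas phase. The conductor-like model raises the barrier by 1.1 kcal/mol in acetonitrile and raises it by 0.6 kcal/mol in toluene. SMD raises the barrier by 0.5 kcal/mol in acetonitrile and raises it by 0.1 kcal/mol in toluene: both count as about the same as in the gas phase. For acetonitrile SMD leaves the barrier 0.6 kcal/mol below the conductor-like model's, the larger of the two gaps between the models. By charge is meant the IAO charge. The labelled atoms are, as drawn, N1, N4 and N9 of the nitrogen chain and C2 and C5 of the triple bond; at them N9-C5 and N4-C2 form, N9-N1 drops to a single bond, and C5-C2 drops from a triple to a double bond. The labelled atoms bear 0.23 e less charge, whatever its sign, at the transition state than at the reactant end of the path. In every 100 steps computed alike whose labelled atoms bear over 0.10 e less charge, signs aside, at the transition state, acetonitrile in the conductor-like model lowers the barrier in 31, raises it in 34 and leaves it about the same in 35: this step belongs to the 34 with the higher barrier; in SMD acetonitrile leaves this step's barrier about the same.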